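I start with what the left side shows. The step as drawn is `C[Se@:2]([CH2:4][C:8](OC(F)(F)F)=[CH2:6])=[O:3]>>C[Se:2][O:3][CH2:6][C:8](OC(F)(F)F)=[CH2:4]`.

Selenium, Se2, carries three groups: a methyl group, the oxygen O3 on a double bond, and the methylene carbon C4. C4 is joined to C8. C8 carries a trifluoromethoxy group through its oxygen and has a double bond to the methylene end C6. C6 carries no oxygen on the left side. So the chain runs O3, Se2, C4, C8, C6.

Now the right side. The methyl group is still on Se2. The trifluoromethoxy group is still on C8. O3 is still joined to Se2, and it now also holds C6. C4 has lost selenium and has a double bond to C8. Neither side as drawn carries a formal charge.

I write down what that demands. C6-O3 forms. C4-Se2 breaks. C8-C4 rises to a double bond. C6-C8 drops to a single bond. Se2-O3 drops to a single bond. At the transition state these reacting atoms form a ring of five atoms.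

As drawn, from left to right, this step is a [2,3]-sigmatropic rearrangement of an allylic sulfoxide or selenoxide (the Mislow-Evans type).

Now I want numbers, and I fix their terms. The level is B3LYP-D3(BJ)/def2-SVP in the gas phase, the energies are given in electronic energy and a barrier is counted from the minimum at the reactant end of the path, unless something else is named. Bond orders are Wiberg bond orders in the IAO basis.

I take C6-O3 and C4-Se2 as the two bonds to watch, and I read them at a point on the climb. 24% into the stretch of the path in which the bonds change, the electronic energy at B3LYP-D3(BJ)/def2-SVP in the gas phase stands at 5.2 kcal/mol above the minimum at the reactant end of the path; C6-O3 is 2.45 Å long (bond order 0.13), C4-Se2 is 2.27 Å long (0.63).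

Where does the transition state lie? The transition state comes at 49% of the stretch of the path in which the bonds change.

And by the bond orders, how does it rate? Early or late is judged here by the bond orders: on average the two forming and breaking bonds have come 40% of their way at the transition state (early under 40%, late over 60%), which makes it central; the place on the way, in per cent of the stretch, is a second measure.

How high does the saddle point stand? The calculation gives an 8.8 kcal/mol barrier at B3LYP-D3(BJ)/def2-SVP in the gas phase, in electronic energy, above the minimum at the reactant end of the path. Beside it stands a 17.7 kcal/mol barrier at ωB97M-V/def2-TZVP//B3LYP-D3(BJ)/def2-SVP in the gas phase, in electronic energy, above the minimum at the reactant end of the path.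

The path has a single stage.

I cross the saddle point and look at C6-O3 and C4-Se2 again. 99% into the stretch of the path in which the bonds change, the electronic energy at B3LYP-D3(BJ)/def2-SVP in the gas phase stands at 9.2 kcal/mol below the minimum at the reactant end of the path; C6-O3 is 1.45 Å long (bond order 0.92), C4-Se2 is 2.93 Å long (0.05).

From the point at 99% of that stretch the energy has 9.1 kcal/mol yet to fall to the minimum at the product end of the path. For the whole step, the calculation finds a reaction energy of -18.3 kcal/mol at B3LYP-D3(BJ)/def2-SVP in the gas phase, in electronic energy, between the minima at the two ends of the path.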